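The bonds to be made and broken can be read off the labels of `Br[C:8]([CH:1]=[CH2:4])=[CH2:3].N#Cc1cccc(C[CH:7]=[O:9])c1>>N#Cc1cccc(C[C@H:7]2[CH2:4][CH:1]=[C:8](Br)[CH2:3][O:9]2)c1`. Two new bonds form, C4-C7 and C3-O9. C4-C1 drops to a single bond, C8-C3 drops to a single bond, C7-O9 drops to a single bond, and C1-C8 rises to a double bond. The step drawn here, read from left to right, is a hetero-Diels-Alder reaction of a diene with a heterodienophile. C3 and C4 are the two methylene ends of the diene `[CH2:4]=[CH:1][C:8](=[CH2:3])Br`, and the bromine stands on C8 on both sides of the arrow. C7 and O9 are the carbon and the oxygen of the aldehyde group in `N#Cc1cccc(CC=O)c1`, whose aromatic ring carries the cyano group.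

The saddle point between the two sides is exo, and there the reacting atoms form a ring of six atoms. This saddle point and the minima on both sides were optimised at B3LYP-D3(BJ)/def2-SVP in the gas phase. The other two levels, B3LYP/6-31G(d) and ωB97X-D/def2-SVP, enter as single points on those structures. How high does the saddle point stand at each of the three levels? And how far apart do the numbers lie from one level to the next?

What follows is electronic energy at B3LYP-D3(BJ)/def2-SVP in the gas phase, with each barrier counted from the separated molecules, wherever nothing else is named. For the structures as optimised, the calculation arrives at a barrier that comes to 19.4 kcal/mol above the separated molecules, in electronic energy at B3LYP-D3(BJ)/def2-SVP in the gas phase. The first single point yields a barrier that comes to 27.0 kcal/mol above the separated molecules, in electronic energy at B3LYP/6-31G(d)//B3LYP-D3(BJ)/def2-SVP in the gas phase. The second single point yields a barrier that comes to 22.8 kcal/mol above the separated molecules, in electronic energy at ωB97X-D/def2-SVP//B3LYP-D3(BJ)/def2-SVP in the gas phase.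

Now the step as a whole: where does the product lie relative to the reactants at these three levels? For the optimised minima, the computed value is a reaction energy of -30.0 kcal/mol between the separate, relaxed molecules of the two sides, in electronic energy at B3LYP-D3(BJ)/def2-SVP in the gas phase. The first single point gives a reaction energy of -23.6 kcal/mol between the separate, relaxed molecules of the two sides, in electronic energy at B3LYP/6-31G(d)//B3LYP-D3(BJ)/def2-SVP in the gas phase. The second gives a reaction energy of -35.7 kcal/mol between the separate, relaxed molecules of the two sides, in electronic energy at ωB97X-D/def2-SVP//B3LYP-D3(BJ)/def2-SVP in the gas phase.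

What separates each single-point barrier from the barrier at the level of the optimisation? Taking the levels in the same order, set against B3LYP-D3(BJ)/def2-SVP, B3LYP/6-31G(d)//B3LYP-D3(BJ)/def2-SVP raises the barrier, counted from the separated molecules, by 7.6 kcal/mol; both barriers are in electronic energy in the gas phase. For the remaining level, set against B3LYP-D3(BJ)/def2-SVP, ωB97X-D/def2-SVP//B3LYP-D3(BJ)/def2-SVP raises the barrier, counted from the separated molecules, by 3.4 kcal/mol; both barriers are in electronic energy in the gas phase.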